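In `CC(C)/[CH:6]=[N+:5]1/CCC(=O)[N-:9]1.C[N:2]=[CH2:1]>>CC(C)[C@H:6]1[N:5]2CCC(=O)[N:9]2[CH2:1][N:2]1C`, C6 carries an isopropyl group and one hydrogen and is doubly bonded to N5, the atom with the positive charge. N5 is bonded directly to N9, the atom with the negative charge, and N9 is bonded to a carbonyl carbon. The ring of this molecule has five members. In the other molecule, C1 is a methylene end doubly bonded to N2, and N2 carries a methyl group. Two bonds must form, C6-N2 and N9-C1. C6-N5 drops to a single bond, and N2-C1 drops to a single bond. The step drawn here, read from left to right, is a 1,3-dipolar cycloaddition of an azomethine imine to an imine.

How high is the barrier of this step? From which starting point is it counted, and how far does its value move from one level of theory to another? For all that follows, unless something else is named, barriers are counted from the separated molecules and given in electronic energy, in the gas phase, at ωB97M-V/def2-TZVP//B3LYP-D3(BJ)/def2-SVP. The exo saddle point carries a barrier of 17.3 kcal/mol in electronic energy above the separated molecules at ωB97M-V/def2-TZVP//B3LYP-D3(BJ)/def2-SVP in the gas phase.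

The separated molecules are one possible zero. The two partners also form a complex, and this minimum at the reactant end of the path offers a second zero. The same saddle point carries a barrier of 24.4 kcal/mol in electronic energy above the complex of the two partners at ωB97M-V/def2-TZVP//B3LYP-D3(BJ)/def2-SVP in the gas phase. For the two starting points, counted from the complex of the two partners the barrier in electronic energy at B3LYP-D3(BJ)/def2-SVP in the gas phase is 9.4 kcal/mol higher than counted from the separated molecules. Keep basis-set superposition in mind: with a double-zeta basis, partners that sit close use each other's basis functions, so the complex and the saddle point both come out a few kcal/mol too low relative to the separated molecules.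

The next comparison keeps the structures fixed and exchanges only the method for the energy. Level after level on the same structures (the saddle point and the minima on both sides, from B3LYP-D3(BJ)/def2-SVP), the barrier in electronic energy above the separated molecules in the gas phase reads 14.3 kcal/mol at B3LYP-D3(BJ)/def2-SVP, 12.3 kcal/mol at PBE0-D3(BJ)/def2-SVP, 16.6 kcal/mol at PBE0-D3(BJ)/def2-TZVP, 19.8 kcal/mol at ωB97X-D/def2-TZVP and 17.3 kcal/mol at ωB97M-V/def2-TZVP. Each shift can be read against the level of the geometries. First, in electronic energy in the gas phase, the change from B3LYP-D3(BJ)/def2-SVP to PBE0-D3(BJ)/def2-SVP//B3LYP-D3(BJ)/def2-SVP lowers the barrier, counted from the separated molecules, by 2.0 kcal/mol. With the same functional in the other basis set, in electronic energy in the gas phase, the change from B3LYP-D3(BJ)/def2-SVP to PBE0-D3(BJ)/def2-TZVP//B3LYP-D3(BJ)/def2-SVP raises the barrier, counted from the separated molecules, by 2.3 kcal/mol. For the remaining comparison, in electronic energy in the gas phase, the change from B3LYP-D3(BJ)/def2-SVP to ωB97X-D/def2-TZVP//B3LYP-D3(BJ)/def2-SVP raises the barrier, counted from the separated molecules, by 5.5 kcal/mol.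

Where does the step lead? The step has a reaction energy that comes to -18.8 kcal/mol in electronic energy between the minima at the two ends of the path at B3LYP-D3(BJ)/def2-SVP in the gas phase. It also has a reaction energy that comes to -22.4 kcal/mol in electronic energy between the minima at the two ends of the path at ωB97M-V/def2-TZVP//B3LYP-D3(BJ)/def2-SVP in the gas phase.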